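The two molecules as drawn are a hydrazine bearing two methyl groups on one nitrogen and a free amino group on the other, and ketene, a methylene group cumulated with a carbonyl. The products are an imine and acetamide.

`C[N:4]([NH2:1])[CH3:8].[O:10]=[C:9]=[CH2:2]>>C[N:4]=[CH2:8].[CH3:2][C:9](=[O:10])[NH2:1]`

Two bonds form, C2-H8 and C9-N1, and two bonds break, C8-H8 and N4-N1. In the calculation at either end of the path the molecules lie side by side in one complex.

In e, and in the order reactant end of the path, transition state, product end, the named atoms bear these IAO charges, at B3LYP-D3(BJ)/def2-SVP: H8 0.09, 0.16, 0.15; C8 -0.27, -0.29, -0.10; N4 -0.14, -0.17, -0.24; N1 -0.46, -0.30, -0.49; C9 0.44, 0.36, 0.44; C2 -0.53, -0.45, -0.44; O10 -0.29, -0.54, -0.52.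

N1 is the nitrogen of the amino group, bonded to N4 in the hydrazine and to the carbonyl carbon C9 in the amide, and at the transition state N1 is more positive than at the reactant end of the path, by 0.16 e, and than at the product end, by 0.19 e. O10 is the ketene oxygen, the one labelled atom outside the six-membered ring of reacting atoms, and the largest shift toward negative charge among the named atoms on the way to the transition state is O10's: 0.25 e.

The Wiberg bond orders (IAO basis, at B3LYP-D3(BJ)/def2-SVP) of the bonds that change, again at the reactant end of the path, the transition state and the product end: C2-H8 0.00, 0.14, 0.95; C9-N1 0.02, 0.94, 1.27; C8-H8 0.94, 0.78, 0.00; N4-N1 1.02, 0.52, 0.05; C8-N4 1.02, 1.16, 1.98; C2-C9 1.75, 1.32, 0.97; C9-O10 2.04, 1.61, 1.67.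

C9-N1 joins the amino nitrogen to the central carbon of ketene, while C2-H8 puts a methyl hydrogen of the hydrazine on the methylene end; at the transition state C9-N1, which forms, has gone through 74% of its change in bond order, the most among the bonds that form or break, and C2-H8, which forms, through 15%, the least. The synchronicity at the transition state is 0.60: it is counted only over the bonds that form or break (C2-H8, C9-N1, C8-H8 and N4-N1), not over those that only change their order, and 1 would mean that all of them have gone through the same share of their change in bond order.

Added up over the changing bonds that end at one atom, the Wiberg orders at the reactant end of the path, at the transition state and at the product end come to: N1 (C9-N1 and N4-N1): 1.04, 1.46, 1.32, highest at the transition state. Of every 100 labelled nitrogen and oxygen atoms, in the steps computed for this set as this one was, that have two or more changing bonds and are more positive at the transition state than at either end of the path, the sum of these bonds' orders is highest at the transition state, by 0.10 or more against both ends, in 97, neither highest nor lowest by that much in 2, and lowest in 1; N1 is one of the 97 with the highest sum at the transition state.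

For this transfer of the amino group and a hydrogen from the hydrazine to ketene, the computed result is a 35.1 kcal/mol barrier in electronic energy above the separated molecules at ωB97M-V/def2-TZVP//B3LYP-D3(BJ)/def2-SVP in the gas phase.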